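What can be read off the drawings before any number is asked for? The diene `CO[C:6]([CH:2]=[CH2:4])=[CH2:9]` carries a methoxy group on C6, an inner carbon. C6 is joined to the methylene end C9 on one side and to C2 on the other, and C2 is joined to the second methylene end, C4. The aldehyde `FC(F)(F)[CH:5]=[O:7]` carries a trifluoromethyl group on C5, the carbon that is doubly bonded to O7.

Which ways can the two meet? On path 2 the bonds C9-C5 and C4-O7 form, and the product is `CO[C:6]1=[CH:2][CH2:4][O:7][C@H:5](C(F)(F)F)[CH2:9]1`. On path 1 the bonds C4-C5 and C9-O7 form, and the product is `CO[C:6]1=[CH:2][CH2:4][C@H:5](C(F)(F)F)[O:7][CH2:9]1`. Both products are six-membered rings with one oxygen atom in the ring. The fork lies in which methylene end meets carbon and which meets oxygen.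

What would one say from the structures alone? The forecaster reasoned that the methoxy oxygen should push electron density mainly onto C9, with C4 expected to receive much less. It thought that C5 should be the electron-poor end of the aldehyde, made more so by the trifluoromethyl group. The forecaster argued that joining C9 to C5 would place developing positive character on C6, where the methoxy group could support it, and that negative character would settle on O7. Path 1, in the forecaster's view, would put the positive character on C2, which has no such group, and would bring C9 and O7 together as a mismatched pair. The forecaster expected that path 2 would have the lower barrier, and it expected a clear gap between the two.

An energy needs its convention: barriers are counted from the separated molecules; unless something else is named they are given in electronic energy, in the gas phase, at ωB97M-V/def2-TZVP//B3LYP-D3(BJ)/def2-SVP. On which path comes out below: the blind forecast that path 2 would have the lower barrier holds: the barrier in electronic energy above the separated molecules at ωB97M-V/def2-TZVP//B3LYP-D3(BJ)/def2-SVP in the gas phase on path 2, 13.2 kcal/mol, is lower than that on path 1, 22.1 kcal/mol. As for the distance between them, the blind forecast of 5.0 kcal/mol for the gap by which path 2 would lie below the other, both barriers taken in electronic energy above the separated molecules at ωB97M-V/def2-TZVP//B3LYP-D3(BJ)/def2-SVP in the gas phase, came out 3.9 kcal/mol too small.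

How do the two barriers stand side by side? In the calculation, the barrier in electronic energy above the separated molecules at ωB97M-V/def2-TZVP//B3LYP-D3(BJ)/def2-SVP in the gas phase of path 1 lies 8.9 kcal/mol above that of path 2. By that count, path 2 is favoured over path 1, of the paths computed. Does the geometry's own level tell the same order? There, the barrier in electronic energy above the separated molecules at B3LYP-D3(BJ)/def2-SVP in the gas phase on path 1, 15.5 kcal/mol, is higher than that on path 2, 6.9 kcal/mol. And the products? For them, the reaction energy in electronic energy between the separate, relaxed molecules of the two sides at ωB97M-V/def2-TZVP//B3LYP-D3(BJ)/def2-SVP in the gas phase on path 2, -36.5 kcal/mol, and that on path 1, -35.7 kcal/mol, are about the same.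

What sets the two transition states apart? A word on terms is needed here: by bond order is meant the Wiberg bond order in the IAO basis, by charge the IAO charge, at B3LYP-D3(BJ)/def2-SVP. How far have the new bonds come? The computed bond orders say that the mean share of their change in bond order that the two forming bonds have made at the transition state of path 2, 34%, is smaller than that at the transition state of path 1, 41%. Where does that put each saddle point on its path? By the same measure, the transition state of path 2 is early, and the transition state of path 1 is central. Do the two new bonds of each path change evenly? Here the synchronicity at the transition state of path 2, 0.57, is smaller than that at the transition state of path 1, 0.83. Within path 2 the sequence can be named: at the transition state of path 2, C9-C5 is further along than C4-O7.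

What remains is the distribution of charge over the aldehyde's two reacting atoms. At the carbon, the charge on C5 at the transition state of path 2, 0.13 e, is more positive than that at the transition state of path 1, 0.09 e. At the oxygen, the charge on O7 at the transition state of path 2, -0.49 e, is more negative than that at the transition state of path 1, -0.43 e. The diene ends can be asked too. Path 2 has C9 with a charge of -0.32 e at the transition state of path 2 and C4 with a charge of -0.15 e. Path 1 has C4 with a charge of -0.28 e at the transition state of path 1 and C9 with a charge of -0.20 e.

Does the charge on O7 go along with the barrier in this pair? In this pair the lower barrier in electronic energy above the separated molecules at ωB97M-V/def2-TZVP//B3LYP-D3(BJ)/def2-SVP in the gas phase goes with the more negative charge on O7 at the transition state.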